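Start with what you can read off the drawing: `[H]/N=[CH:9]/[N:7]=[C:6](C)C>>C[CH:6](C)[N:7]=[C:9]=N`. Which groups sit on the reacting atoms? C6 bears two methyl groups, and its remaining bonds are the double bond to N7. C9 bears H9 and a terminal imine nitrogen, which carries one hydrogen of its own and is doubly bonded to C9. N7 bears neither hydrogen nor any group: it stands between the two carbons. What is called its class here: steps of two public data sets, computed anew, whose bonds form, break and change in order between the same elements and in the same pattern as this one's.

What is the molecule on the left? It is an open chain of four heavy atoms in a row: the terminal nitrogen, C9, N7 and C6. Two double bonds lie on either side of the single bond C9-N7, and the two methyl groups close off the chain at C6. You will find no ring in this drawing and no formal charge.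

Which bonds change? One bond breaks and one forms, and two more change their order. C9-H9 breaks. C6-H9 forms. C9-N7 rises to a double bond, and C6-N7 drops to a single bond. Where does H9 go? It ends on C6, the carbon on the far side of N7, and N7 carries no hydrogen on either side of the arrow. At the saddle point the reacting atoms C6, N7, C9 and H9 form a ring of four atoms.

What is new on the right? The product is a carbodiimide: C9 now bears no hydrogen and has double bonds to both of its nitrogens, while C6, with the former H9 and its two methyl groups, is the central carbon of an isopropyl group on N7.

Electronic energies in the gas phase, barriers from the minimum at the reactant end of the path; both levels on geometries from B3LYP-D3(BJ)/def2-SVP. 73.8 kcal/mol at M06-2X/def2-TZVP, 73.2 kcal/mol at ωB97M-V/def2-TZVP: this step's barrier moves by -0.6 kcal/mol between the two. That move has a median of -1.3 kcal/mol in its class (44 steps computed alike) and runs from -2.4 kcal/mol to 0.0 kcal/mol in eight of ten: this step lies inside that span. A next step of this class computed alike: its barrier at M06-2X/def2-TZVP plus the class's median, give or take 1.3 kcal/mol, is what to expect at ωB97M-V/def2-TZVP: it held in eight of ten or more of these steps. For this step too the sum came within the allowance: 72.5 kcal/mol, 0.7 kcal/mol from its barrier at ωB97M-V/def2-TZVP; with nothing added the two barriers lie 0.6 kcal/mol apart; this step is one of the 44 steps counted.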